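Start with the ring as drawn in `C[CH:5]1[N:2](N)[C:7](=O)[CH2:8]1`. It has four members: N2, C5, C8 and C7. N2 carries an amino group, C5 carries a methyl group, C7 is the carbonyl carbon, and C8 is a plain methylene between C5 and C7. N2 is thus joined to a second nitrogen on one side and to the carbonyl carbon on the other.

The products are `C/[CH:5]=[N:2]\N` and `[CH2:8]=[C:7]=O`, so the ring is split across two opposite sides. C5-C8 breaks and N2-C7 breaks. What stays joined changes too: C5-N2 rises to a double bond in the fragment that keeps the methyl and amino groups, and C8-C7 rises to a double bond in the fragment that keeps the oxygen. At the saddle point the reacting atoms form a ring of four atoms.

As someone who makes such rings, I care about how much it costs to pull one apart again. How high is the barrier for this cleavage, and where do the two fragments lie against the starting ring? One convention before any energy: barriers are counted from the minimum at the reactant end of the path; unless something else is named they are given in electronic energy, in the gas phase, at B3LYP-D3(BJ)/def2-SVP.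

For the cleavage the optimised structures yield a barrier of 62.7 kcal/mol in electronic energy above the minimum at the reactant end of the path at B3LYP-D3(BJ)/def2-SVP in the gas phase. Between the two ends, the same structures have a reaction energy in electronic energy between the minima at the two ends of the path at B3LYP-D3(BJ)/def2-SVP in the gas phase that comes to 28.6 kcal/mol.

How much of this depends on the level chosen? The other levels are single points on these optimised geometries. Take first the level of the same name with the dispersion term left off. Here the single points put down a barrier of 63.7 kcal/mol in electronic energy above the minimum at the reactant end of the path at B3LYP/def2-SVP//B3LYP-D3(BJ)/def2-SVP in the gas phase. Set against the geometry's own level, going from B3LYP-D3(BJ)/def2-SVP to B3LYP/def2-SVP//B3LYP-D3(BJ)/def2-SVP, in electronic energy in the gas phase, moves the barrier, counted from the minimum at the reactant end of the path, by 1.0 kcal/mol, which counts as about the same. For the fragments this level has a reaction energy in electronic energy between the minima at the two ends of the path at B3LYP/def2-SVP//B3LYP-D3(BJ)/def2-SVP in the gas phase that comes to 28.1 kcal/mol.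

Then comes the remaining level of the set. Its single points return a barrier of 64.0 kcal/mol in electronic energy above the minimum at the reactant end of the path at M06-2X/def2-TZVP//B3LYP-D3(BJ)/def2-SVP in the gas phase, and for the fragments they return a reaction energy in electronic energy between the minima at the two ends of the path at M06-2X/def2-TZVP//B3LYP-D3(BJ)/def2-SVP in the gas phase that comes to 26.6 kcal/mol. As for the shift, going from B3LYP-D3(BJ)/def2-SVP to M06-2X/def2-TZVP//B3LYP-D3(BJ)/def2-SVP, in electronic energy in the gas phase, raises the barrier, counted from the minimum at the reactant end of the path, by 1.3 kcal/mol.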